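`O=[C:9]([CH2:5]C1CCCC1)[N-:6][Br:7]`

Two groups flank the carbonyl carbon C9 in the reaction as drawn, `O=[C:9]([CH2:5]C1CCCC1)[N-:6][Br:7]>>O=[C:9]=[N:6][CH2:5]C1CCCC1.[Br-:7]`. On one side of C9 sits N6, which carries Br7 and a formal negative charge. On the other side sits the methylene carbon C5, which bears a cyclopentyl ring. On the right of the arrow, the oxygen is still on C9, N6 is bonded to both C9 and C5, and the bromine is a free bromide ion. Reading across, C5-C9 breaks, C5-N6 forms, N6-Br7 breaks, and C9-N6 rises to a double bond. That makes two bonds that break and one that forms. The atom to watch is the methylene carbon: C5 starts on C9 and ends on N6.

The step drawn here, read from left to right, is a Hofmann rearrangement of an N-haloamide anion to an isocyanate and a halide ion.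

Before any number, what would one expect from these structures? The forecaster reasoned that a weak nitrogen-bromine bond in an anion should drive the change. It expected the migrating carbon to be a plain primary one that takes its bonding pair along and gets no special help at the transition state. The ring should push a little electron density through the chain and would lower the barrier slightly against a bare methyl group. The forecaster judged that a ring one carbon away from the migrating centre could take no direct part. The forecaster pictured the anionic nitrogen pushing electrons toward the bromine on the way to the saddle point. The forecaster concluded that the barrier should not be unusually low.

For the overall energy, the forecaster expected a neutral isocyanate and a bromide ion to be more stable than the fragile anion. It reasoned that the new carbon-nitrogen bond and the cumulated double bonds should make up for the lost carbon-carbon bond. It expected a downhill step.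

Now to the climb itself. What follows is electronic energy at ωB97M-V/def2-TZVP on geometries from B3LYP-D3(BJ)/ma-def2-SVP (with p functions on hydrogen) in a conductor-like polarizable continuum model of water wherever nothing else is named, with each barrier counted from the minimum at the reactant end of the path; the geometries were optimised in that medium too. The calculation finds an 18.1 kcal/mol barrier in electronic energy above the minimum at the reactant end of the path at ωB97M-V/def2-TZVP//B3LYP-D3(BJ)/ma-def2-SVP (with p functions on hydrogen) in a conductor-like polarizable continuum model of water. On that height, the blind forecast of 24.0 kcal/mol for the barrier in electronic energy above the minimum at the reactant end of the path at ωB97M-V/def2-TZVP//B3LYP-D3(BJ)/ma-def2-SVP (with p functions on hydrogen) in a conductor-like polarizable continuum model of water lies 5.9 kcal/mol over the calculated value.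

The same structures went through other methods too. On the geometries optimised at B3LYP-D3(BJ)/ma-def2-SVP (with p functions on hydrogen), the saddle point's and those of the minima on both sides, the barrier in electronic energy above the minimum at the reactant end of the path in a conductor-like polarizable continuum model of water comes to 15.2 kcal/mol at B3LYP-D3(BJ)/ma-def2-SVP (with p functions on hydrogen), 17.7 kcal/mol at M06-2X/def2-TZVP, 16.9 kcal/mol at PBE0-D3(BJ)/def2-TZVP and 18.1 kcal/mol at ωB97M-V/def2-TZVP.

The surrounding medium gets the last look at the climb. Going from the gas phase to a conductor-like polarizable continuum model of dichloromethane at B3LYP-D3(BJ)/ma-def2-SVP (with p functions on hydrogen), both on the geometries optimised in a conductor-like polarizable continuum model of water, in electronic energy, lowers the barrier, counted from the minimum at the reactant end of the path, by 3.8 kcal/mol. In the second comparison, going from the gas phase to a conductor-like polarizable continuum model of acetonitrile at B3LYP-D3(BJ)/ma-def2-SVP (with p functions on hydrogen), both on the geometries optimised in a conductor-like polarizable continuum model of water, in electronic energy, lowers the barrier, counted from the minimum at the reactant end of the path, by 4.5 kcal/mol. The third comparison runs the same way: going from the gas phase to a conductor-like polarizable continuum model of water at B3LYP-D3(BJ)/ma-def2-SVP (with p functions on hydrogen), both on the geometries optimised in a conductor-like polarizable continuum model of water, in electronic energy, lowers the barrier, counted from the minimum at the reactant end of the path, by 4.6 kcal/mol.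

The step ends with a reaction energy of -41.1 kcal/mol in electronic energy between the minima at the two ends of the path at ωB97M-V/def2-TZVP//B3LYP-D3(BJ)/ma-def2-SVP (with p functions on hydrogen) in a conductor-like polarizable continuum model of water. The blind forecast of -30.0 kcal/mol for the reaction energy in electronic energy between the minima at the two ends of the path at ωB97M-V/def2-TZVP//B3LYP-D3(BJ)/ma-def2-SVP (with p functions on hydrogen) in a conductor-like polarizable continuum model of water lies 11.1 kcal/mol over the calculated value. The calculation also holds a reaction energy of -43.4 kcal/mol in electronic energy between the minima at the two ends of the path at B3LYP-D3(BJ)/ma-def2-SVP (with p functions on hydrogen) in a conductor-like polarizable continuum model of water.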